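`CC(C)(C)[CH2:9][S:7][S@@:5](C)=[O:4]`

In the reactant, S5 carries a methyl group and a double bond to the oxygen O4, and a single bond joins it to S7. S7 is bound in turn to the methylene carbon C9, which bears a tert-butyl group and the hydrogen H9. The step as drawn is `CC(C)(C)[CH2:9][S:7][S@@:5](C)=[O:4]>>C[S:5][OH:4].CC(C)(C)[CH:9]=[S:7]`. As drawn, from left to right, this step is a syn elimination of a thiosulfinate over five centres, giving a thiocarbonyl compound and a sulfenic acid. Along the chain C9, S7, S5, O4, the hydrogen on one end and the oxygen on the other are the atoms that must meet. The new H9-O4 bond forms, and two bonds break, H9-C9 and S7-S5. C9-S7 rises to a double bond, and S5-O4 drops to a single bond, leaving a thiocarbonyl carbon on one fragment and a hydroxyl group on the other.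

At the saddle point the reacting atoms form a ring of five atoms. This saddle point and the minima on both sides were optimised at B3LYP-D3(BJ)/def2-SVP in the gas phase, and B3LYP/def2-SVP and M06-2X/6-31G(d) enter as single points on those geometries. Two questions stand open for this one case. How far does the barrier differ from level to level, and how high is it at each? Energies are given in electronic energy at B3LYP-D3(BJ)/def2-SVP in the gas phase, unless something else is named, and a barrier is counted from the reactant at its lowest located minimum.

The shifts come first. Set against B3LYP-D3(BJ)/def2-SVP, B3LYP/def2-SVP//B3LYP-D3(BJ)/def2-SVP moves the barrier, counted from the reactant at its lowest located minimum, by 0.3 kcal/mol, which counts as about the same, both in electronic energy in the gas phase. The remaining level differs from the geometry's own in both functional and basis set. Set against B3LYP-D3(BJ)/def2-SVP, M06-2X/6-31G(d)//B3LYP-D3(BJ)/def2-SVP raises the barrier, counted from the reactant at its lowest located minimum, by 4.3 kcal/mol, both in electronic energy in the gas phase.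

How high, then, are the barriers themselves? With the saddle point and the minima on both sides kept as optimised at B3LYP-D3(BJ)/def2-SVP, the barrier in electronic energy above the reactant at its lowest located minimum in the gas phase comes to 16.5 kcal/mol at B3LYP-D3(BJ)/def2-SVP, 16.2 kcal/mol at B3LYP/def2-SVP and 20.8 kcal/mol at M06-2X/6-31G(d).

A further question concerns the two sides of the step, taken apart from the saddle point. The calculation arrives at a reaction energy in electronic energy between the separate, relaxed molecules of the two sides at B3LYP-D3(BJ)/def2-SVP in the gas phase that comes to 17.3 kcal/mol. Beside it stands a reaction energy in electronic energy between the separate, relaxed molecules of the two sides at B3LYP/def2-SVP//B3LYP-D3(BJ)/def2-SVP in the gas phase that comes to 10.0 kcal/mol. The third entry is a reaction energy in electronic energy between the separate, relaxed molecules of the two sides at M06-2X/6-31G(d)//B3LYP-D3(BJ)/def2-SVP in the gas phase that comes to 13.7 kcal/mol.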